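What the forecaster could see was the drawn reaction, `C1C(C[N:7]1Cc1c(F)cccc1)NC(c1[nH]c2c(cc(Cl)cc2)c1S(=O)(=O)c1cc(cc(c1)C)C)=O.C=C[CH2:5][Br:3]>>C=C[CH2:5][N@+:7]1(Cc2ccccc2F)C[C@H](NC(=O)c2[nH]c3ccc(Cl)cc3c2S(=O)(=O)c2cc(C)cc(C)c2)C1.[Br-:3]`, with the level, the medium and the bonds that change; what it could not see was any number of the calculation. The step is a substitution of halide by a tertiary amine. The substrate carries a four-membered ring with one nitrogen. N7 is that nitrogen, and C5 is the carbon that bears Br3 in the allyl bromide. The bond N7-C5 forms and the bond C5-Br3 breaks.

The forecaster pictured the lone pair of N7 attacking C5 from the back. It reasoned that charge must separate between two neutral molecules and an ion pair. The forecaster judged that this separation would raise the barrier. It thought that a primary allylic carbon and a good leaving group should lower the barrier. The forecaster reasoned that the exposed lone pair on the four-membered ring should help as well. It assumed that the large substrate should help carry the positive charge. Against this it expected an entropy penalty for bringing two molecules together. The forecaster reasoned that an electronic barrier plus this penalty should give the free-energy barrier. It also reasoned that separating charge should demand stretching of C5-Br3 before the ions attract each other. It expected N7-C5 to be fairly advanced at the transition state but above its final length.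

The discussion below rests on three pictures: the reactant side, the saddle point and the product side. A neural network potential named OrbMol v2 gave the structures and energies. Barriers start from the separated molecules, in gas-phase free energy (low modes treated after Grimme, 298 K, 1 atm), if nothing else is said. The calculation gives a 33.8 kcal/mol barrier; the blind forecast of 23.0 kcal/mol for the barrier lay 10.8 kcal/mol too low. The path started from one initial conformer.

The geometry comes next. GFN2-xTB yielded the Wiberg bond orders and the charges. The saddle point shows N7-C5-Br3 at 158° at the saddle. Its two bonds to C5 carry a bond order of 0.31 for N7-C5 at the saddle point and a bond order of 0.46 for C5-Br3.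

On the leaving side, the optimised reactant holds C5-Br3 at 1.97 Å at the reactant end of the path. The saddle point has a C5-Br3 length of 2.58 Å at the saddle; the forecast of 2.47 Å for C5-Br3 was 0.11 Å too short. Turning to the new bond, the product has N7-C5 measuring 1.52 Å at the product end of the path. The saddle point places N7-C5 at 2.07 Å in the transition state, and the forecast of 2.08 Å for N7-C5 came out 0.01 Å too long. The potential imitates ωB97M-V/def2-TZVPD.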